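Which bond has to be made, and which broken, in `O=[C:3]=[CH:8]/[CH:2]=[CH:6]\[CH:5]=[CH:9]\Cl>>O=[C:3]1[CH:8]=[CH:2][CH:6]=[CH:5][C@@H:9]1Cl`?

As drawn, from left to right, this step is a six-electron ring closure of a dienylketene to a cyclohexa-2,4-dienone.

The new bond is C3-C9, and no bond is lost outright. C3-C8 drops to a single bond, C2-C6 drops to a single bond and C5-C9 drops to a single bond. C8-C2 rises to a double bond, and C6-C5 rises to a double bond.

What are the two molecules? The one on the left is an open chain with a ketene at one end and a chlorine atom at the other. The one on the right is a six-membered ring ketone with the chlorine on the carbon next to the carbonyl group.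

What sits at the two atoms that join? C3 carries the oxygen. C9 carries one hydrogen and the chlorine on both sides; in the product it has four single bonds and is drawn as a stereocentre of one configuration.

One set of geometries, optimised at B3LYP-D3(BJ)/def2-SVP, serves both levels; by reaction energy is meant the difference between the minima at the two ends of the path; the energies are electronic, in the gas phase.

At M06-2X/def2-TZVP this step's reaction energy is -22.5 kcal/mol; at ωB97M-V/def2-TZVP it is -24.9 kcal/mol; that is a shift of -2.4 kcal/mol.

In this class, with 67 steps counted, the same change of level shifts the reaction energy by -2.0 kcal/mol in the median, by -2.4 kcal/mol to -1.8 kcal/mol in eight of ten; this step is among those counted and lies at the lower end of that span.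

Given a further step of the class, the reaction energy at ωB97M-V/def2-TZVP is estimated as the one at M06-2X/def2-TZVP less 2.0 kcal/mol, with a margin of 0.4 kcal/mol (how far the span above reaches from its median); the margin tells how well the one level can stand in for the other in this class, not how accurate either is.

On this step: -22.5 kcal/mol less 2.0 kcal/mol gives -24.5 kcal/mol; at ωB97M-V/def2-TZVP the calculation gives -24.9 kcal/mol, 0.4 kcal/mol away, inside the margin.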